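For the step `COc1cccc([C:9]2=[C:7](C(F)(F)F)[CH2:8][C:3](=[O:4])[CH2:6]2)c1>>COc1cccc([C:9]([C:7](C(F)(F)F)=[CH2:8])=[CH2:6])c1.[C-:3]#[O+:4]`, how do the bonds change along the path, where does the transition state lie, and how high is the barrier?

Two bonds have to break, C8-C3 and C6-C3, and no bond has to be made between atoms that start out unbonded. Around these two breaks the remaining skeleton is rewritten: C8-C7 rises to a double bond, C9-C6 rises to a double bond, and C7-C9 drops to a single bond. C3-O4 is drawn as a double bond in the ketone and as a triple bond in carbon monoxide.

The reactant `COc1cccc([C:9]2=[C:7](C(F)(F)F)[CH2:8][C:3](=[O:4])[CH2:6]2)c1` holds a ring of five carbon atoms with one ketone group and one ring double bond. Reading round the ring, C3 carries O4 and is bonded to the methylene carbons C6 and C8; C8 is bonded to C7, C6 is bonded to C9, and C7 and C9 share the ring double bond. C7 bears the trifluoromethyl group, and C9 bears a phenyl ring with a methoxy group in the meta position. On the other side of the arrow stand the open chain `[CH2:6]=[C:9]([C:7](=[CH2:8])C(F)(F)F)c1cccc(OC)c1`, in which C6 and C8 are the two methylene ends of the diene, and `[C-]#[O+]`. The step drawn here, read from left to right, is a cheletropic loss of carbon monoxide from a cyclic ketone to a diene.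

Three things are open. Where between the two ends of the path does the transition state lie? Do C8-C3 and C6-C3 change together or one after the other? How high is the barrier?

To answer these, the path is followed from the reactant end. Unless something else is named, an energy here is an electronic energy at B3LYP-D3(BJ)/def2-SVP in the gas phase, and a barrier is counted from the minimum at the reactant end of the path. The bond orders are of Wiberg's kind, in the IAO basis. The atom to watch is C3, with its two ring bonds to C6 and C8. 3% into the stretch of the path in which the bonds change, the electronic energy at B3LYP-D3(BJ)/def2-SVP in the gas phase stands at 19.7 kcal/mol above the minimum at the reactant end of the path; C8-C3 is 1.60 Å long (bond order 0.90), C6-C3 is 1.59 Å long (0.90).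

The next place to look is the energy maximum of the path. The transition state lies at 52% of the stretch of the path in which the bonds change, and judged by how far the bond changes have come, the transition state is central. At this saddle point the same two bonds are the ones to read. 52% into the stretch of the path in which the bonds change, the electronic energy at B3LYP-D3(BJ)/def2-SVP in the gas phase stands at 55.8 kcal/mol above the minimum at the reactant end of the path; C8-C3 is 2.13 Å long (bond order 0.40), C6-C3 is 2.12 Å long (0.40).

How high is this maximum? The climb comes out as a 55.8 kcal/mol barrier in electronic energy above the minimum at the reactant end of the path at B3LYP-D3(BJ)/def2-SVP in the gas phase. Beside it stands a 56.9 kcal/mol barrier in electronic energy above the minimum at the reactant end of the path at ωB97M-V/def2-TZVP//B3LYP-D3(BJ)/def2-SVP in the gas phase.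

Now the order of events at C3. How many stages does the path run through? The path runs in one stage. And do the two ring bonds part as a pair? Along the path C6-C3 and C8-C3 change together. The midpoint of each bond's change gives a closer look. C8-C3 is half changed at 47% of the stretch of the path in which the bonds change, and C6-C3 is half changed at 47% of that stretch. At the transition state, C6-C3 and C8-C3 are about equally far along.

What remains of the link between C3 and the methylene carbons C6 and C8 at the far end of the stretch? 99% into the stretch of the path in which the bonds change, the electronic energy at B3LYP-D3(BJ)/def2-SVP in the gas phase stands at 39.9 kcal/mol above the minimum at the reactant end of the path; C8-C3 is 2.68 Å long (bond order 0.05), C6-C3 is 2.68 Å long (0.06). At 99% of that stretch the path is not yet at its end: the energy there lies 9.0 kcal/mol above the minimum at the product end of the path. The step has a reaction energy of 30.9 kcal/mol in electronic energy between the minima at the two ends of the path at B3LYP-D3(BJ)/def2-SVP in the gas phase. B3LYP-D3(BJ)/def2-SVP puts this step's reaction energy too high: on the same geometries ωB97M-V/def2-TZVP gives +25.4 kcal/mol.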